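`C=C/[C:8](N)=[C:1](/[C:7]#N)[NH2:9]`

C8-C7 has to be made and C1-C7 has to be broken in `C=C/[C:8](N)=[C:1](/[C:7]#N)[NH2:9]>>C=C[C:8](N)([C:7]#N)[C-:1]=[NH2+:9]`. This step is classed by the bonds that change in it: a carbon-carbon bond forms, a carbon-carbon bond breaks, a carbon-nitrogen single bond becomes a double bond and a carbon-carbon double bond becomes a single bond; the other members are steps that start from one molecule, taken from a public data set and computed anew, that share this pattern. Of a structure only the changing bonds, and which of them have an atom in common, decide on membership; 10 non-hydrogen atoms is the largest member's size.

The reactant is a single open-chain molecule with no formal charge, and its reacting centre is the double bond between C8 and C1. Neither of these two carbons carries a hydrogen. C8 bears an amino group and a vinyl group. C1 bears N9, the nitrogen of a second amino group, and the cyano group, which is attached through its carbon C7. The four labelled atoms are these two carbons, the cyano carbon C7 and N9. At the saddle point three of the four form a ring, and the other labelled atom lies outside it. In the product the cyano group is bonded to C8 through the new C8-C7 bond, and C8 now bears four groups: the amino group, the vinyl group, the cyano group and C1. C1 has lost its bond to the cyano carbon and is left with two neighbours, C8 and N9. C8-C1 drops to a single bond and C1-N9 rises to a double bond. As drawn, C1 carries a formal negative charge and N9, with its two hydrogens, a formal positive charge, on adjacent atoms.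

In this class one molecule passes through the saddle point; its barriers here are measured from the minimum at the reactant end of the path, at B3LYP-D3(BJ)/def2-SVP, on that level's own geometries and harmonic frequencies, the gas ideal at 1 atm, 298.15 K. From electronic to Gibbs free energy a barrier adds three changes: zero-point energy, thermal enthalpy, and entropy times minus the temperature. The electronic barrier of this step, 68.8 kcal/mol, becomes 67.3 kcal/mol in free energy: the correction amounts to -1.5 kcal/mol. -1.6 kcal/mol is the median correction over 110 of the class's steps, and -2.5 kcal/mol to -0.8 kcal/mol holds four in five of them; the step told here lies inside that range. To estimate a further step of this class, take 1.6 kcal/mol off its electronic barrier and expect to be within 0.9 kcal/mol, as for at least four in five counted steps. 68.8 kcal/mol less 1.6 kcal/mol leaves 67.2 kcal/mol; computed: 67.3 kcal/mol; the gap, 0.1 kcal/mol, lies inside the margin.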